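Two bonds have to be made in `c1ccc([N-:4][N+:3]#[CH:6])cc1.C[C:5]#[C:8]Br>>C[c:5]1[cH:6][n:3][n:4](-c2ccccc2)[c:8]1Br`: C6-C5 and N4-C8. None has to break as drawn. Let me read the partners. In `[CH:6]#[N+:3][N-:4]c1ccccc1`, C6 carries one hydrogen and a triple bond to N3. N3 has the formal plus charge and is joined to N4, which has the formal minus charge and bears the phenyl ring. In `C[C:5]#[C:8]Br`, C5 and C8 are the alkyne carbons, C5 with the methyl group and C8 with the bromine. C6 bonds to C5, N4 bonds to C8, and a ring of five atoms closes in `C[c:5]1[cH:6][n:3][n:4](-c2ccccc2)[c:8]1Br`: C5, C6, N3, N4, C8. The bromine stays on C8, the methyl group on C5.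

As drawn, from left to right, this step is a 1,3-dipolar cycloaddition of a nitrile imine to an alkyne.

At the saddle point, the reacting atoms form a ring of five atoms. I have two questions now. How high is that saddle point? And how far does the number differ from level to level?

I start where the structures come from: the saddle point and the minima on both sides were optimised at B3LYP-D3(BJ)/def2-SVP. The level is B3LYP-D3(BJ)/def2-SVP in the gas phase, the energies are given in electronic energy and a barrier is counted from the separated molecules, unless something else is named. The calculation gives a barrier that comes to 7.3 kcal/mol in electronic energy above the separated molecules at B3LYP-D3(BJ)/def2-SVP in the gas phase. For the whole step, I write down a reaction energy of -107.0 kcal/mol in electronic energy between the separate, relaxed molecules of the two sides at B3LYP-D3(BJ)/def2-SVP in the gas phase.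

Now I keep those structures and move to single points. I take ωB97X-D/def2-SVP next. Here I get a barrier that comes to 10.9 kcal/mol in electronic energy above the separated molecules at ωB97X-D/def2-SVP//B3LYP-D3(BJ)/def2-SVP in the gas phase. The whole step comes out as a reaction energy of -115.0 kcal/mol in electronic energy between the separate, relaxed molecules of the two sides at ωB97X-D/def2-SVP//B3LYP-D3(BJ)/def2-SVP in the gas phase. I note the shift straight away. Set against B3LYP-D3(BJ)/def2-SVP, ωB97X-D/def2-SVP//B3LYP-D3(BJ)/def2-SVP raises the barrier, counted from the separated molecules, by 3.6 kcal/mol; both barriers are in electronic energy in the gas phase.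

One level remains, ωB97M-V/def2-TZVP. On the same structures, I now have a barrier that comes to 10.9 kcal/mol in electronic energy above the separated molecules at ωB97M-V/def2-TZVP//B3LYP-D3(BJ)/def2-SVP in the gas phase. For the whole step, I write down a reaction energy of -110.0 kcal/mol in electronic energy between the separate, relaxed molecules of the two sides at ωB97M-V/def2-TZVP//B3LYP-D3(BJ)/def2-SVP in the gas phase. Again I note the shift. Set against B3LYP-D3(BJ)/def2-SVP, ωB97M-V/def2-TZVP//B3LYP-D3(BJ)/def2-SVP raises the barrier, counted from the separated molecules, by 3.6 kcal/mol; both barriers are in electronic energy in the gas phase.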